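Question: what happens along the step `O[C:7](O)=[CH:8]C/[N:9]=[CH:4]/[CH3:6]>>O[CH:7](O)[CH:8]1C[N:9]1[CH:4]=[CH2:6]`, and how high is its barrier?

C7 carries two hydroxyl groups and stands double-bonded to C8. C8 is joined through a methylene group to N9, and N9 stands double-bonded to C4. C4 carries the methyl carbon C6, and C6 holds H6. Two bonds form, C7-H6 and C8-N9, and one breaks, C6-H6. C6-C4 rises to a double bond, while C4-N9 and C7-C8 each drop to a single bond. The product holds a three-membered ring of two carbons and one nitrogen, with a vinyl group on the nitrogen. In the transition state the reacting atoms H6, C6, C4, N9, C8 and C7 form a ring of six atoms.

The forecaster reasoned that closing so small a ring would be costly. It reasoned that C8 and N9 would both act as nucleophilic centres, with no pull between them. The forecaster expected H6 to travel like a migrating proton and to build charge at C8 before N9 could close onto it. The forecaster concluded that C6-H6 would change before C8-N9, on a path running in two stages. It argued that the small ring and the lost conjugation would make the step uphill, so the transition state should lie late. The forecaster expected the ring, the poor pairing and the uphill profile to raise the barrier above that of an ordinary reaction of this kind.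

For the path itself, energies are given in electronic energy at B3LYP-D3(BJ)/def2-SVP in the gas phase, unless something else is named, and a barrier is counted from the minimum at the reactant end of the path, and the bond orders are of Wiberg's kind, in the IAO basis and the charges are IAO charges.

The bonds to look at are C7-H6, C8-N9 and C6-H6, and 2% into the stretch of the path in which the bonds change, the electronic energy at B3LYP-D3(BJ)/def2-SVP in the gas phase stands at 35.3 kcal/mol above the minimum at the reactant end of the path; C7-H6 is 2.12 Å long (bond order 0.03), C8-N9 is 2.11 Å long (0.08), C6-H6 is 1.11 Å long (0.90).

Where does the transition state lie? The transition state comes at 39% of the stretch of the path in which the bonds change. The blind forecast that the transition state would be late does not hold: judged by how far the bond changes have come, the transition state is central.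

The calculation gives a 60.6 kcal/mol barrier in electronic energy above the minimum at the reactant end of the path at B3LYP-D3(BJ)/def2-SVP in the gas phase. Right beside it stands a 64.4 kcal/mol barrier in electronic energy above the minimum at the reactant end of the path at ωB97M-V/def2-TZVP//B3LYP-D3(BJ)/def2-SVP in the gas phase. On the height, the blind forecast of 42.0 kcal/mol for the barrier in electronic energy above the minimum at the reactant end of the path at B3LYP-D3(BJ)/def2-SVP in the gas phase was 18.6 kcal/mol too low.

How do C6-H6 and C8-N9 stand against each other along the path? C6-H6 is half changed at 38% of the stretch of the path in which the bonds change, and C8-N9 is half changed at 43% of that stretch. The blind forecast that C6-H6 would change before C8-N9 along the path stays open: the calculation does not settle it. As for the course of the path, the forecast that the path would run in two stages does not hold: the path has a single stage.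

C7-H6, C8-N9 and C6-H6 appear once more on the other side of the transition state, where 76% into the stretch of the path in which the bonds change, the electronic energy at B3LYP-D3(BJ)/def2-SVP in the gas phase stands at 41.9 kcal/mol above the minimum at the reactant end of the path; C7-H6 is 1.11 Å long (bond order 0.84), C8-N9 is 1.72 Å long (0.79), C6-H6 is 1.89 Å long (0.07).

The point at 76% of that stretch is not the path's end: its energy stands 23.1 kcal/mol above the minimum at the product end of the path. The step has a reaction energy in electronic energy between the minima at the two ends of the path at B3LYP-D3(BJ)/def2-SVP in the gas phase that comes to 18.8 kcal/mol.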